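`C[N+:7]([B-:1](F)(F)[CH2:3][C:6](c1c(F)c(F)c(F)c(F)c1F)=[CH2:8])=[CH2:9]>>C[N:7]([B:1](F)F)[CH2:9][CH2:8][C:6](c1c(F)c(F)c(F)c(F)c1F)=[CH2:3]`

`C[N+:7]([B-:1](F)(F)[CH2:3][C:6](c1cccc(C#N)c1)=[CH2:8])=[CH2:9]>>C[N:7]([B:1](F)F)[CH2:9][CH2:8][C:6](c1cccc(C#N)c1)=[CH2:3]`

One class holds both reactions shown: taken from left to right as drawn, either one is a transfer of the allyl group from boron to the imine carbon within the adduct of an allylborane with an imine, over a ring of six, giving an aminoborane.

The pentafluorophenyl member and the 3-cyanophenyl member differ in a single group, the one on C6: a pentafluorophenyl group in the pentafluorophenyl member, a 3-cyanophenyl group in the 3-cyanophenyl member. The left-hand side of each reaction is one molecule with two formal charges. B1 bears the negative charge and two fluorine atoms; N7 bears the positive charge and a methyl group, and B1 and N7 are bonded. N7 is double-bonded to the methylene carbon C9. The methylene carbon C3 links B1 to C6, and C6 is double-bonded to the terminal methylene carbon C8. The right-hand side is a neutral aminoborane. Its nitrogen N7 carries the difluoroboryl group, the methyl group and C9; a chain runs from C9 through C8 to C6, and C6 is double-bonded to the terminal methylene carbon C3. In both members, C8-C9 is the new bond and C3-B1 is lost. C6-C3 rises to a double bond, C8-C6 drops to a single bond, and N7-C9 drops to a single bond. The formal charges on B1 and N7 are gone on the right-hand side. On each side the changed group sits on C6, the atom shared by C6-C3 and C8-C6. C6 stands between C3 and C8, the carbon atoms of the lost bond and of the new bond, and the group is bonded to neither of these two atoms.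

The four numbers rest on the structures optimised at B3LYP-D3(BJ)/def2-SVP; reaction energies are ranked with their signs, the more negative being the lower, and not ranked at 1.0 kcal/mol or less apart; gas phase and electronic energy are common to the four reaction energies; one definition serves both members: right-hand side less left-hand side, taken between the reactant and the product, each at its lowest located minimum.

At B3LYP/def2-SVP the reaction energy of the pentafluorophenyl member is -22.2 kcal/mol and that of the 3-cyanophenyl member -23.5 kcal/mol, so that the 3-cyanophenyl member lies 1.3 kcal/mol lower.

The pentafluorophenyl member has a reaction energy of -23.8 kcal/mol at B3LYP-D3(BJ)/def2-SVP, the 3-cyanophenyl member one of -24.0 kcal/mol: a difference of 0.2 kcal/mol, too close to call.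

Run the 3-cyanophenyl member's reaction forwards and the pentafluorophenyl member's backwards, on paper: the energy of that exchange is the 3-cyanophenyl member's reaction energy less the pentafluorophenyl member's.

The step from B3LYP/def2-SVP to B3LYP-D3(BJ)/def2-SVP changes the reaction energy of the pentafluorophenyl member by -1.6 kcal/mol and that of the 3-cyanophenyl member by -0.5 kcal/mol; the difference reads -1.3 kcal/mol at B3LYP/def2-SVP and -0.2 kcal/mol at B3LYP-D3(BJ)/def2-SVP and so changes by 1.1 kcal/mol.

In this class, where 182 pairs of 134 reactions are counted, one reaction energy shifts by 0.6 kcal/mol and a pair's difference by 0.6 kcal/mol (median sizes); in eight pairs out of ten the difference changes by 1.5 kcal/mol at most; a lower member can be named at B3LYP/def2-SVP in 123 pairs: at B3LYP-D3(BJ)/def2-SVP the same member is lower in 85, the other in 3, and the call is too close in 35; the pairs counted for the class include this pair.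

If a pair is a new one of this class, the difference at B3LYP/def2-SVP is kept as the estimate at B3LYP-D3(BJ)/def2-SVP, with 1.5 kcal/mol either way covering eight cases out of ten; of the 123 ranked pairs the ranking survives in 85; for a single reaction energy the median shift, 0.6 kcal/mol, is not above the 0.6 kcal/mol by which a difference changes; agreement between the two settings is counted; the accuracy of either level is a separate matter.

For this pair the rule is off by 1.1 kcal/mol, a miss within the 1.5 kcal/mol that covers eight pairs in ten; and a ranking is possible at B3LYP/def2-SVP (the 3-cyanophenyl member lower) but not at B3LYP-D3(BJ)/def2-SVP.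

How often such an estimate holds was counted on some computed cases of the class; for further cases it may hold less often.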